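Start with the groups next to the metal, as the step sets them out: `[Pd:2]([Br:5])(<-[C:6]1N(C=CN1C(C)C)C(C)C)[C@@H:4](C(OC)=O)[CH2:3]c1cc(ccc1-c1ccc(cc1)C(=O)c1cc(ccc1)O)O>>[PdH:2]<-1(<-[C:6]2N(C=CN2C(C)C)C(C)C)(<-[CH:4](=[CH:3]1c1cc(ccc1-c1ccc(cc1)C(=O)c1cccc(O)c1)O)C(=O)OC)[Br:5]`. In the starting complex Pd2 holds a diisopropyl imidazolylidene carbene and bromide, and the alkyl on Pd2 runs through C4, which bears a methyl ester, to C3, which bears a hydroxy-substituted aryl ring. The step is a beta-hydride elimination at palladium. In the drawing Pd2-H3 forms while C3-H3 breaks; C3 joins Pd2 as part of the bound alkene. A neural network potential named OrbMol v2 yielded structures and energies. At the start H3 and C3 are held by Pd2 in an agostic contact, which the drawing does not show. On Pd2, C4 lies opposite C6 at the start and the former H3 opposite Br5 at the end, and no rearranged form was computed. At the end the two groups on the bound alkene stand on opposite sides of the double bond.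

The forecaster saw the kind of step, the drawing and a short note on the start, and no number; it reasoned that the costly opening of a site on Pd2 had already been paid, leaving a short slide of H3 from C3 onto the metal and a low, early-to-middle saddle. It judged that C4, opposite the strongly donating carbene at C6, competed with that donor across the metal, which weakened Pd2-C4 and encouraged the turn from alkyl to side-on alkene. It saw the place opposite the weakly donating Br5 as a comfortable seat for the arriving hydride, and counted both features as helping. Against these it set the ester on C4, which it thought strengthened the metal-carbon bond and steadied the starting alkyl, though the electron-poor alkene accepted back-donation well enough to spare the product side. It gave the aryl on C3 the task of carrying developing positive charge and conjugating with the forming double bond, allowed it some steric push, and dismissed the hydroxy and benzoyl groups on the distant rings. It pictured Pd2-H3 at the saddle as almost a full hydride bond and C3-H3 as well stretched yet unbroken.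

The calculation answers first in geometry. C3-H3 is 1.20 Å in the reactant form and 1.68 Å at the saddle. The guess for C3-H3 in the transition structure, 1.40 Å, lay 0.28 Å too short. Pd2-H3 goes from 1.56 Å in the transition structure to 1.54 Å in the product form. For Pd2-H3 at the saddle the guess stood at 1.62 Å, 0.06 Å too long. Pd2-C3 runs from 2.29 Å in the reactant form to 2.22 Å at the saddle point. Pd2-C4 is 2.05 Å in the reactant form, 2.14 Å at the saddle and 2.24 Å in the product form. At the transition state C4-C3 reads 1.41 Å; it is 1.49 Å in the reactant form and 1.37 Å in the product form. Pd2-C6 passes from 2.07 Å through 2.04 Å at the saddle point to 2.01 Å. OrbMol v2 imitates ωB97M-V/def2-TZVPD; a small network trained at this level on similar steps corrected the electronic energies. Pd2-Br5 moves from 2.43 Å in the reactant form to 2.49 Å in the transition state and to 2.54 Å in the product form. Barriers count from the starting form, as gas-phase electronic energy, save where noted. The step passes over a saddle point 3.3 kcal/mol above the start in electronic energy. The barrier rests on one starting conformer. For the barrier in electronic energy the guess stood at 4.5 kcal/mol, 1.2 kcal/mol too high. The calculation gives 2.2 kcal/mol as the free energy of activation at 298 K and one atmosphere (low modes treated after Grimme). The correction enters the electronic energy only, and the thermal terms are the potential's own. The electronic energies include no zero-point energy, and a hydrogen moves in this step. End minus start is 0.0 kcal/mol in electronic energy, too little to call one the lower. In free energy at 298 K, the end minus the start is -0.9 kcal/mol.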